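`CC/[CH:6]=[N+:3](/C)[O-:5].CS[C:8]#[C:1]C>>CC[C@H:6]1[N:3](C)[O:5][C:8](SC)=[C:1]1C`

`CC/[CH:6]=[N+:3](/C)[O-:5].C[C:1]#[C:8]CO>>CC[C@H:6]1[N:3](C)[O:5][C:8](CO)=[C:1]1C`

The pair shown is made of two reactions of a single class: each time, from left to right as drawn, a 1,3-dipolar cycloaddition of a nitrone to an alkyne.

One group separates the two reactions: on C8 of the alkyne, the methylthio member carries a methylthio group and the hydroxymethyl member a hydroxymethyl group. Each left-hand side holds two separate molecules. One is the same nitrone in both members, with the double bond C6-N3, a positive formal charge on N3 and a negative formal charge on O5, the oxygen bound to N3. The other is the alkyne, with the triple bond C1-C8. Each right-hand side holds one molecule, a five-membered ring of C6, N3, O5, C8 and C1, and the two formal charges are gone. The right-hand side has two new bonds, the same in both members: C6-C1 and O5-C8. The double bond C6-N3 drops to a single bond, and the triple bond C1-C8 drops to a double bond. The varied group stands directly on C8, an atom whose bonds change, on both sides of each reaction. In the methylthio member, sulfur is the atom bound to C8. In the hydroxymethyl member, a methylene carbon is bound to C8, and the hydroxyl group sits on that methylene carbon.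

What is compared throughout is the electronic reaction energy in the gas phase; at neither level is a structure relaxed again: reactants and products stand as optimised at B3LYP-D3(BJ)/def2-SVP; lower means further towards the negative; at 1.0 kcal/mol or less apart, two reaction energies are too close to call; one definition serves both members: right-hand side less left-hand side, taken between the separate, relaxed molecules of the two sides.

The methylthio member has a reaction energy of -47.9 kcal/mol at B3LYP-D3(BJ)/def2-SVP, the hydroxymethyl member one of -48.9 kcal/mol, 1.0 kcal/mol from each other: no lower member is named.

At ωB97M-V/def2-TZVP the methylthio member shows a reaction energy of -48.9 kcal/mol, the hydroxymethyl member one of -50.0 kcal/mol; the difference comes to 1.1 kcal/mol, and the lower value belongs to the hydroxymethyl member.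

Subtracting the methylthio member's reaction energy from the hydroxymethyl member's gives the energy of a formal exchange: the hydroxymethyl member's reaction forwards, the methylthio member's backwards.

Putting ωB97M-V/def2-TZVP in place of B3LYP-D3(BJ)/def2-SVP shifts the methylthio member's reaction energy by -1.0 kcal/mol and the hydroxymethyl member's by -1.1 kcal/mol; the difference was -1.0 kcal/mol and becomes -1.1 kcal/mol: a change of 0.1 kcal/mol.

In this class, where 293 pairs of 297 reactions are counted, by size, reaction energies shift by 0.9 kcal/mol in the median and differences change by 0.7 kcal/mol; eight in ten differences change by no more than 1.9 kcal/mol; 188 pairs can be ranked at B3LYP-D3(BJ)/def2-SVP, and at ωB97M-V/def2-TZVP the ranking is unchanged in 174, reversed in none and lost, as too close, in 14; this pair is one of the pairs counted for the class.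

For one more pair from the class, no correction is applied: the difference at B3LYP-D3(BJ)/def2-SVP is taken over at ωB97M-V/def2-TZVP, and eight times out of ten that misses by 1.9 kcal/mol or less; the ranking is kept in 174 of 188 ranked pairs; for a single reaction energy the median shift is 0.9 kcal/mol: above a difference's 0.7 kcal/mol, yet under twice that; the counts compare one setting with the other and give no verdict on either level.

This pair's own difference changes by 0.1 kcal/mol between the two settings, within the rule's 1.9 kcal/mol; at B3LYP-D3(BJ)/def2-SVP no lower member can be named, while at ωB97M-V/def2-TZVP the hydroxymethyl member lies lower.

How often such an estimate holds was counted on some computed cases of the class; for further cases it may hold less often.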